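`O=C(C(F)(F)F)[C:7]#[N+:6][S-:9].Fc1cccc([CH:5]=[O:2])c1`

A trifluoroacetyl group sits directly on C7, the carbon end of the three-atom chain C7, N6, S9, and S9 at the other end carries no substituent. In the second molecule, the aldehyde carbon C5 bears one hydrogen and a phenyl ring, and a fluorine stands meta to the ring carbon attached to C5. The reaction as drawn is `O=C(C(F)(F)F)[C:7]#[N+:6][S-:9].Fc1cccc([CH:5]=[O:2])c1>>O=C(C(F)(F)F)[C:7]1=[N:6][S:9][O:2][C@H:5]1c1cccc(F)c1`. As drawn, from left to right, this step is a 1,3-dipolar cycloaddition of a nitrile sulfide to a carbonyl group. This way round is one of two ways in which these two partners could add; calculation alone does not settle which way such partners take in an experiment.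

The chain in `O=C([C:7]#[N+:6][S-:9])C(F)(F)F` is drawn with a triple bond between C7 and N6, a formal positive charge on N6 and a formal negative charge on S9. The partner `[O:2]=[CH:5]c1cccc(F)c1` brings the double bond between C5 and O2, and O2 carries no other group. Two bonds form: C7-C5 joins the carbon end of the chain to the aldehyde carbon, and S9-O2 joins the sulfur end to the aldehyde oxygen. C7-N6 drops to a double bond, and C5-O2 drops to a single bond. New in the product is a five-membered ring made up of C7, N6, S9, O2 and C5. C5 now bears four different groups, namely O2, C7, hydrogen and the fluorinated phenyl ring, and the drawing gives this centre one configuration. S9 now links N6 and O2, and the formal charges on N6 and S9 are gone.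

Electronic energies in the gas phase, barriers from the separated molecules; both levels on geometries from B3LYP-D3(BJ)/def2-SVP. Between B3LYP-D3(BJ)/def2-SVP and ωB97M-V/def2-TZVP this step's barrier moves by +2.9 kcal/mol: from 10.2 kcal/mol to 13.1 kcal/mol. The median move among 52 steps of its class computed alike is +3.0 kcal/mol; eight of ten of those steps lie between +2.0 kcal/mol and +4.0 kcal/mol: this step lies inside that span. The class's median added to the barrier at B3LYP-D3(BJ)/def2-SVP estimates the barrier at ωB97M-V/def2-TZVP for a next step computed alike, 1.0 kcal/mol being the allowance: it held in eight of ten or more of these steps. Left as they are, this step's two barriers are 2.9 kcal/mol apart; with the median added the sum reads 13.2 kcal/mol and misses by 0.1 kcal/mol: within the allowance. The 52 steps counted do not include this step.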